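The bonds to be broken in `CC(=O)[C:11]1=[CH:6][C@H:2]2[CH2:9][CH2:5][C@@H:7]1[C:1](C#N)=[C:10]2C#N>>CC(=O)[c:11]1[cH:6][cH:2][c:10](C#N)[c:1](C#N)[cH:7]1.[CH2:9]=[CH2:5]` are C2-C9 and C7-C5; every bond of the product side joins atoms already bonded on the reactant side. As drawn, from left to right, this step is a retro-Diels-Alder loss of an alkene from a bicyclooctadiene to an arene.

The reactant `CC(=O)[C:11]1=[CH:6][C@H:2]2[CH2:9][CH2:5][C@@H:7]1[C:1](C#N)=[C:10]2C#N` is a single bicyclic molecule with two bridgeheads, C2 and C7, each bearing one hydrogen. Three bridges of two carbons link these bridgeheads. In one, C6 and C11 are joined by a double bond, with C6 attached to C2 and C11 attached to C7. In the second, C10 and C1 are joined by a double bond, with C10 attached to C2 and C1 attached to C7. In the third, the methylene carbons C9 and C5 are joined by a single bond, with C9 attached to C2 and C5 attached to C7. C6 bears a hydrogen, C11 bears an acetyl group, and C1 and C10 each bear a cyano group.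

Two molecules stand on the product side. One is ethene, `[CH2:9]=[CH2:5]`, made up of C9 and C5, and in it C5-C9 rises to a double bond. The other is the arene `CC(=O)[c:11]1[cH:6][cH:2][c:10](C#N)[c:1](C#N)[cH:7]1`, whose six-membered ring carries one acetyl group and two cyano groups. C2-C6, C2-C10, C11-C7 and C7-C1, drawn single in the reactant, each gain double-bond character in this ring. C6-C11 and C1-C10, drawn double in the reactant, are ring bonds of the arene.

Reaction energies are differences between the separate, relaxed molecules of the two sides; the energies are electronic, in the gas phase; one set of geometries, optimised at B3LYP-D3(BJ)/def2-SVP, serves both levels. This step's reaction energy reads 6.2 kcal/mol at B3LYP-D3(BJ)/def2-SVP and 8.7 kcal/mol at ωB97M-V/def2-TZVP; the shift is +2.5 kcal/mol. Within the class, over 149 counted steps, the shift has a median of +3.6 kcal/mol, eight of ten from +2.4 kcal/mol to +5.3 kcal/mol; among those counted, this step lies inside that span. With a further step of this class in hand, the reaction energy at ωB97M-V/def2-TZVP is estimated as the one at B3LYP-D3(BJ)/def2-SVP plus 3.6 kcal/mol, allowing 1.7 kcal/mol, that span's farthest reach from its median; the margin is on the shift between the two levels alone, not on how accurate either level is. This step by the rule: 6.2 kcal/mol plus 3.6 kcal/mol comes to 9.8 kcal/mol; the calculation at ωB97M-V/def2-TZVP has 8.7 kcal/mol; the two values lie 1.1 kcal/mol apart, inside the margin.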